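`c1ccc([C:5]([O:8][CH2:6][CH:4]=[CH2:9])=[CH2:1])cc1`

Two bonds decide this step: C1-C9 forms and O8-C6 breaks. In the reactant `c1ccc([C:5]([O:8][CH2:6][CH:4]=[CH2:9])=[CH2:1])cc1` the oxygen O8 joins two three-atom units. One is the enol ether part, in which C5 bears the phenyl ring, the terminal methylene C1 and O8. The other is the allyl part, in which C6 is bound to O8 and to C4, and C4 to the terminal methylene C9. The two free ends are C1 and C9. When they are joined and the link between O8 and C6 is given up, the remaining four bonds of the chain change as well. C5-O8 rises to a double bond, and C1-C5 drops to a single bond. C6-C4 rises to a double bond, and C4-C9 drops to a single bond. The product is the ketone `c1ccc([C:5](=[O:8])[CH2:1][CH2:9][CH:4]=[CH2:6])cc1`, with a carbonyl group at C5 and a new terminal alkene between C4 and C6. At the saddle point the six reacting atoms C1, C5, O8, C6, C4 and C9 form a ring, and its shape is a chair. The saddle point and the minima on both sides were optimised at B3LYP-D3(BJ)/def2-SVP in the gas phase; every other level is a single point on these geometries. How high is the barrier, what does the step release, and how far does each number move when the level changes? As a convention, barriers are counted from the reactant at its lowest located minimum; unless something else is named they are given in electronic energy, in the gas phase, at B3LYP-D3(BJ)/def2-SVP. For the geometry's own level the calculation gives a barrier of 24.8 kcal/mol in electronic energy above the reactant at its lowest located minimum at B3LYP-D3(BJ)/def2-SVP in the gas phase. Across the step it gives a -20.4 kcal/mol reaction energy in electronic energy between the separate, relaxed molecules of the two sides at B3LYP-D3(BJ)/def2-SVP in the gas phase. What does a change of level with the same basis set do? The calculation gives a barrier of 31.6 kcal/mol in electronic energy above the reactant at its lowest located minimum at M06-2X/def2-SVP//B3LYP-D3(BJ)/def2-SVP in the gas phase. As a shift, going from B3LYP-D3(BJ)/def2-SVP to M06-2X/def2-SVP//B3LYP-D3(BJ)/def2-SVP, in electronic energy in the gas phase, raises the barrier, counted from the reactant at its lowest located minimum, by 6.8 kcal/mol. The two sides are then separated by a -18.8 kcal/mol reaction energy in electronic energy between the separate, relaxed molecules of the two sides at M06-2X/def2-SVP//B3LYP-D3(BJ)/def2-SVP in the gas phase. Next comes the other basis set, for which the calculation gives a barrier of 30.3 kcal/mol in electronic energy above the reactant at its lowest located minimum at M06-2X/def2-TZVP//B3LYP-D3(BJ)/def2-SVP in the gas phase. Against the geometry's own level, going from B3LYP-D3(BJ)/def2-SVP to M06-2X/def2-TZVP//B3LYP-D3(BJ)/def2-SVP, in electronic energy in the gas phase, raises the barrier, counted from the reactant at its lowest located minimum, by 5.6 kcal/mol. The calculation gives a -18.5 kcal/mol reaction energy in electronic energy between the separate, relaxed molecules of the two sides at M06-2X/def2-TZVP//B3LYP-D3(BJ)/def2-SVP in the gas phase. What does the remaining level give? The calculation yields a barrier of 29.9 kcal/mol in electronic energy above the reactant at its lowest located minimum at ωB97X-D/def2-TZVP//B3LYP-D3(BJ)/def2-SVP in the gas phase. Across the step it yields a -22.1 kcal/mol reaction energy in electronic energy between the separate, relaxed molecules of the two sides at ωB97X-D/def2-TZVP//B3LYP-D3(BJ)/def2-SVP in the gas phase. As for the shift, going from B3LYP-D3(BJ)/def2-SVP to ωB97X-D/def2-TZVP//B3LYP-D3(BJ)/def2-SVP, in electronic energy in the gas phase, raises the barrier, counted from the reactant at its lowest located minimum, by 5.1 kcal/mol.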